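`CC(=O)[C:2](C)=[N+:1]=[N-:5].C[CH:8]=[S:7]`

Study notes on this step. Five reacting atoms form the ring in which the bonds change: C2, N1, N5, C8 and S7. The reaction as drawn: `CC(=O)[C:2](C)=[N+:1]=[N-:5].C[CH:8]=[S:7]>>CC(=O)[C@:2]1(C)[N:1]=[N:5][C@H:8](C)[S:7]1`. As drawn, from left to right, this step is a 1,3-dipolar cycloaddition of a diazo compound to a thiocarbonyl group.

Reading the left side: C2 carries a methyl group and an acetyl group and is double-bonded to N1. N1 is the middle nitrogen, with the positive formal charge, and N5 is the end nitrogen, with the negative one. In the other molecule S7 is double-bonded to C8, and C8 carries a methyl group and one hydrogen.

Reading the right side: C2 is now bonded to S7, N5 is bonded to C8, and the chain of the five ring atoms has closed on itself. So the two ends of the diazo unit, C2 and N5, each take up one atom of the thiocarbonyl group. Two bonds form, C2-S7 and N5-C8. C2-N1 drops to a single bond, and S7-C8 drops to a single bond. N1 stays bonded to C2 and N5, with no new neighbour. The formal charges are gone on this side, and C2 and C8 are both drawn as stereocentres. The acetyl group and a methyl group stay on C2, and the other methyl group stays on C8.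

The transition state is s-cis: the non-reacting carbonyl group on C2 has its oxygen on the same side of its bond to C2 as the double bond C2-N1.

Now the path, starting from the reactant end. The setting, unless another is named: electronic energy, B3LYP-D3(BJ)/def2-SVP, the gas phase, with a barrier measured from the complex of the two partners. Bond orders are Wiberg bond orders in the IAO basis.

Where does the transition state lie? 50% of the stretch of the path in which the bonds change lies before the transition state. The atoms to look at there are C2, S7, N5 and C8, with the two new bonds between them: the point at 50% of the stretch of the path in which the bonds change has an electronic energy at B3LYP-D3(BJ)/def2-SVP in the gas phase of 9.8 kcal/mol above the complex of the two partners, with 2.47 Å for C2-S7 (bond order 0.31), 2.12 Å for N5-C8 (0.38).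

How high is the climb to the transition state? The calculation gives a barrier of 9.8 kcal/mol in electronic energy above the complex of the two partners at B3LYP-D3(BJ)/def2-SVP in the gas phase. Right beside it stands a barrier of 11.5 kcal/mol in electronic energy above the complex of the two partners at ωB97M-V/def2-TZVP//B3LYP-D3(BJ)/def2-SVP in the gas phase.

How far have the bond changes come at the transition state? Judged by how far the bond changes have come at the transition state, 35% on average (under 40% early, over 60% late), the transition state is early; the per cent of the stretch says where it lies on the way, which is another measure. The path has a single stage.

Then I check C2-S7 and N5-C8 once more: the point at 100% of the stretch of the path in which the bonds change has an electronic energy at B3LYP-D3(BJ)/def2-SVP in the gas phase of 13.6 kcal/mol below the complex of the two partners, with 2.00 Å for C2-S7 (bond order 0.85), 1.51 Å for N5-C8 (0.97).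

From the point at 100% of that stretch the energy has 3.1 kcal/mol yet to fall to the minimum at the product end of the path. In the calculation the step has a -16.7 kcal/mol reaction energy in electronic energy between the minima at the two ends of the path at B3LYP-D3(BJ)/def2-SVP in the gas phase. With the geometries unchanged, a better level, ωB97M-V/def2-TZVP, gives this step a reaction energy of -24.2 kcal/mol.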